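In `C[Si](C)(C)C[C:8]([C:2](C)=[CH2:5])=[N+:1]=[N-:9]>>C[Si](C)(C)C[C:8]1=[C:2](C)[CH2:5][N:9]=[N:1]1` the bond to make is C5-N9, and the bonds to rework are C5-C2, C2-C8 and C8-N1. The step drawn here, read from left to right, is a 1,5-electrocyclisation of a vinyldiazo compound to a 3H-pyrazole. Note to self on the reactant: the diazo unit sits on C8. C8 is double-bonded to N1, and N1 to the terminal N9, with a formal plus charge on N1 and a formal minus charge on N9. C8 also carries a trimethylsilylmethyl group and a single bond to C2. C2 bears a methyl group and a double bond to C5, a terminal methylene carbon. The open chain runs C5, C2, C8, N1, N9, with C5 and N9 as its two ends. New bond C5-N9 closes a five-membered ring. C5-C2 drops to a single bond, C2-C8 rises to a double bond and C8-N1 drops to a single bond. The product is a neutral ring with C5 as its saturated methylene carbon and N1 and N9 as adjacent ring nitrogens. The geometries come from B3LYP-D3(BJ)/def2-SVP; the barriers, electronic energies in the gas phase, count from the reactant at its lowest located minimum. Between B3LYP-D3(BJ)/def2-SVP and ωB97M-V/def2-TZVP this step's barrier moves by +0.3 kcal/mol: from 24.3 kcal/mol to 24.6 kcal/mol. Eight of ten of the 65 steps of its class computed alike show a move between -0.4 kcal/mol and +1.1 kcal/mol, with a median of +0.7 kcal/mol: this step lies inside that span. The class moves by +0.7 kcal/mol in the median, by less than its allowance; on a single step the median may help or not; for a next step computed alike expect the barrier at ωB97M-V/def2-TZVP within 1.1 kcal/mol of its barrier at B3LYP-D3(BJ)/def2-SVP plus the class's median: the sum lay that near in eight of ten or more of the steps counted. For this step the sum of 24.3 kcal/mol and the median is 25.0 kcal/mol; the barrier at ωB97M-V/def2-TZVP is 24.6 kcal/mol, 0.4 kcal/mol away, within the allowance; without the median the distance is 0.3 kcal/mol; for this one step adding the median widens the miss. This step does not belong to the 65 steps counted.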